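`N#Cc1cccc([C@@H:1]2[CH2:4][C:7](=O)[O:5]2)c1`

Two bonds break in this step, C4-C1 and O5-C7, and no bond forms. The starting molecule is `N#Cc1cccc([C@@H:1]2[CH2:4][C:7](=O)[O:5]2)c1`, a ring of four atoms holding C1, C4, C7 and O5, with a cyano-substituted benzene ring attached at C1 and a carbonyl oxygen on C7.

What is left when the two ring bonds are gone? C1 and O5 stay joined and C4 and C7 stay joined, so the ring falls into two fragments. C1-O5 rises to a double bond, which gives the aldehyde `N#Cc1cccc([CH:1]=[O:5])c1`. C4-C7 rises to a double bond, which gives the ketene `O=[C:7]=[CH2:4]`.

Three things are open. Where along the path does the transition state lie? How do the two breaking bonds stand relative to each other there? How high is the barrier?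

To follow bonds along a path one needs a measure for them, and here the bond orders are of Wiberg's kind, in the IAO basis. For the energies, energies are given in electronic energy at B3LYP-D3(BJ)/def2-SVP in the gas phase, unless something else is named, and a barrier is counted from the minimum at the reactant end of the path.

Where do the four ring atoms stand at the reactant end of the stretch? The things to look at are the two ring bonds that have to go, one between two carbon atoms and one between oxygen and the carbonyl carbon. The calculation finds that at 1% of the stretch of the path in which the bonds change the electronic energy at B3LYP-D3(BJ)/def2-SVP in the gas phase is 14.9 kcal/mol above the minimum at the reactant end of the path, with C4-C1 at 1.67 Å (bond order 0.93), O5-C7 at 1.39 Å (0.97).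

Next to look at is the top of the path, with the same two distances in view. Its position comes out plainly: the transition state comes at 57% of the stretch of the path in which the bonds change. In the computed structures, at 57% of the stretch of the path in which the bonds change the electronic energy at B3LYP-D3(BJ)/def2-SVP in the gas phase is 47.2 kcal/mol above the minimum at the reactant end of the path, with C4-C1 at 2.41 Å (bond order 0.32), O5-C7 at 1.63 Å (0.59).

How is that position to be called? Judged by how far the bond changes have come, the transition state is central.

How do the two breaking bonds compare at the saddle point? C4-C1 is further along than O5-C7 at the transition state. Each bond also has its own mark on the path: C4-C1 is half changed at 45% of the stretch of the path in which the bonds change, and O5-C7 is half changed at 61% of that stretch.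

Does the path show a pause between the two breakings? On this point, along the path the bonds change in one stage.

What remains of the ring at the product end of the stretch? There the two fragments, the aldehyde and the ketene, are the things to look at, through the same two distances between them. The computed path shows that at 97% of the stretch of the path in which the bonds change the electronic energy at B3LYP-D3(BJ)/def2-SVP in the gas phase is 34.8 kcal/mol above the minimum at the reactant end of the path, with C4-C1 at 2.72 Å (bond order 0.04), O5-C7 at 2.17 Å (0.10).

The last question is the height of the climb. The path itself has a barrier of 47.2 kcal/mol in electronic energy above the minimum at the reactant end of the path at B3LYP-D3(BJ)/def2-SVP in the gas phase. A single-point energy on the same geometries yields a barrier of 54.3 kcal/mol in electronic energy above the minimum at the reactant end of the path at ωB97M-V/def2-TZVP//B3LYP-D3(BJ)/def2-SVP in the gas phase.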